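In `[CH2:2]=[S+:4][O-:7].CO[CH:1]=[CH2:5]>>CO[C@H:1]1[CH2:2][S:4][O:7][CH2:5]1`, a methoxy group sits on C1 of the alkene, and C5 beside it is a methylene end; C2 of the other molecule is also a methylene end, bonded to S4, which bears O7.

The step drawn here, read from left to right, is a 1,3-dipolar cycloaddition of a sulfine (a thiocarbonyl oxide) to an alkene.

What stands on each side? On the left are two molecules: the sulfine `[CH2:2]=[S+:4][O-:7]`, with a positive formal charge on S4 and a negative one on O7, and methyl vinyl ether, `C=COC`. On the right is one molecule, `CO[C@@H]1COSC1`. It is a saturated ring of five atoms, with sulfur bonded to oxygen and three carbons completing the ring, and it carries no formal charges.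

Which bonds are new, and which change? C2-C1 forms and O7-C5 forms, so the ring closes. The double bond C1-C5 drops to a single bond, and the double bond C2-S4 drops to a single bond.

What does the drawing add at C1? C1 is the one stereocentre of the product, drawn in a single configuration.

Each reaction energy is taken between the separate, relaxed molecules of the two sides; one set of geometries, optimised at B3LYP-D3(BJ)/def2-SVP, serves both levels; electronic energies in the gas phase are used throughout.

This step's reaction energy is -39.9 kcal/mol at B3LYP-D3(BJ)/def2-SVP and -22.6 kcal/mol at B3LYP-D3(BJ)/def2-TZVP: the reaction energy shifts by +17.3 kcal/mol.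

In this class, with 512 steps counted, the median shift is +18.3 kcal/mol and eight of ten fall between +17.3 kcal/mol and +19.8 kcal/mol; this step is among those counted and lies at the lower end of that span.

As to a further step of the class, the estimate of the reaction energy at B3LYP-D3(BJ)/def2-TZVP is the value at B3LYP-D3(BJ)/def2-SVP plus 18.3 kcal/mol, with a margin of 1.5 kcal/mol, as far as that span reaches from the median; it is the shift's spread that the margin measures: how near either level comes to the true value is another matter.

For this step the rule yields -39.9 kcal/mol plus 18.3 kcal/mol, that is -21.6 kcal/mol; the value computed at B3LYP-D3(BJ)/def2-TZVP is -22.6 kcal/mol, a gap of 1.0 kcal/mol, inside the margin.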